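A: What do the two reacting bonds look like at the transition state of this step, and what does reaching that structure cost? Here is the reaction as drawn: `Cc1cccc(/C=N/NC(=O)Nc2sc3c(c2C#N)CCCC3)[c:7]1[O-:2].[CH3:8][Cl:3]>>Cc1cccc(/C=N/NC(=O)Nc2sc3c(c2C#N)CCCC3)[c:7]1[O:2][CH3:8].[Cl-:3]`.

A: The drawing shows a halide displacement at carbon by an aryloxide.

B: Which bonds have to change between the two sides?

A: O2-C8 forms and C8-Cl3 breaks. The formal negative charge sits on O2, and C8 carries three hydrogens beside its chlorine.

B: What sits next to the reacting oxygen?

A: O2 stands on the ring carbon C7. One ring neighbour of C7 bears a methyl group, and the other bears the side chain that opens with a carbon-nitrogen double bond. That chain runs on through a urea unit to a five-membered sulfur ring with a cyano group, fused to a six-membered carbon ring.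

B: So both positions beside C7 are occupied. How long are the forming and breaking bonds at the transition state?

A: The computed saddle point has an O2-C8 separation of 1.97 Å and C8-Cl3 at 2.27 Å in the transition structure.

B: What do those bonds measure in the molecules on each side?

A: Beside those lengths stand C8-Cl3 measuring 1.80 Å in the path's first minimum and O2-C8 measuring 1.45 Å at the end of the path.

B: Is there a second measure of the two bonds?

A: Yes: GFN2-xTB yielded both the charges and the Wiberg bond orders. The saddle point shows O2-C8 with a bond order of 0.38 at the saddle and C8-Cl3 with a bond order of 0.48.

B: And the bond to the ring, drawn single on both sides?

A: That one appears as C7-O2 with a bond order of 1.30.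

B: Which partner gives electrons?

A: The substrate has given up charge at the saddle point, and the chloromethane has taken up charge at the transition state.

B: Now the cost. How high is it?

A: The origin of the energies and geometries is a neural network potential, OrbMol v2. Counting starts at the separate molecules, with gas-phase free energy (low modes after Grimme, 1 atm and 298 K), except where stated. The calculation gives a barrier that comes to 21.8 kcal/mol. The path started from one initial conformer.

B: And how do the two sides compare?

A: The step comes with a 9.6 kcal/mol reaction energy between the separate, relaxed molecules of the two sides. The potential aims to copy ωB97M-V with def2-TZVPD. The uphill reaction energy belongs to the gas phase, where nothing solvates the small halide ion; in a polar solvent such an alkylation as a rule runs downhill.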